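I start with the drawing: `COc1ccc(/[CH:6]=[CH:1]/[CH2:2][SiH2:4]C)cc1>>COc1ccc([C@H:6]([CH:1]=[CH2:2])[SiH2:4]C)cc1`. I read the left side first. Si4 carries a methyl group and two hydrogens. The remaining bond of Si4 goes to C2, a methylene carbon. C2 is joined to C1 by a single bond. C1 is double-bonded to C6. C6 carries one hydrogen and a benzene ring. That ring bears a methoxy group para to C6.

Now the right side. Si4 is bonded to C6, and it keeps its methyl group and its two hydrogens. C6 has four different groups: a hydrogen, the ring, C1 and Si4. C1 is double-bonded to C2, and C2 is a methylene end. C2 carries two hydrogens on both sides. C1 carries one hydrogen on both sides. So Si4 leaves one end of the chain C2, C1, C6 and is bonded at the other end. The ring and its methoxy group are the same on both sides.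

As drawn, from left to right, this step is a 1,3-silyl shift of an allylsilane.

I write down the bond changes and commit to them. Si4-C6 forms. Si4-C2 breaks. C2-C1 rises to a double bond. C1-C6 drops to a single bond.

I fix my terms. The bond orders are of Wiberg's kind, in the IAO basis and the charges are IAO charges. Unless something else is named, an energy here is an electronic energy at B3LYP-D3(BJ)/def2-SVP in the gas phase, and a barrier is counted from the minimum at the reactant end of the path.

Now I follow the path from the reactant end. I look at Si4 and its distances to C6 and C2. 3% into the stretch of the path in which the bonds change, the electronic energy at B3LYP-D3(BJ)/def2-SVP in the gas phase stands at 24.2 kcal/mol above the minimum at the reactant end of the path; Si4-C6 is 2.82 Å long (bond order 0.03), Si4-C2 is 1.95 Å long (0.79).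

Do Si4-C2 and Si4-C6 change at one moment, or one after the other? Along the path Si4-C2 changes before Si4-C6. I pin that down bond by bond. Si4-C2 is half changed at 34% of the stretch of the path in which the bonds change, and Si4-C6 is half changed at 67% of that stretch. Along the path the bonds change in one stage.

Where does the transition state lie? The transition state comes at 53% of the stretch of the path in which the bonds change. How far have the bond changes come at that point? Judged by how far the bond changes have come at the transition state, 53% on average (under 40% early, over 60% late), the transition state is central; the per cent of the stretch says where it lies on the way, which is another measure. Which of the two bonds at Si4 has come further there? Si4-C2 is further along than Si4-C6 at the transition state.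

I return to Si4, to Si4-C6 and Si4-C2. 53% into the stretch of the path in which the bonds change, the electronic energy at B3LYP-D3(BJ)/def2-SVP in the gas phase stands at 49.9 kcal/mol above the minimum at the reactant end of the path; Si4-C6 is 2.37 Å long (bond order 0.23), Si4-C2 is 2.44 Å long (0.19). The point at 53% of that stretch is not the path's end: its energy stands 43.4 kcal/mol above the minimum at the product end of the path. The step has a reaction energy in electronic energy between the minima at the two ends of the path at B3LYP-D3(BJ)/def2-SVP in the gas phase that comes to 6.5 kcal/mol.

How high is the barrier of this step? The calculation gives a barrier of 49.9 kcal/mol in electronic energy above the minimum at the reactant end of the path at B3LYP-D3(BJ)/def2-SVP in the gas phase. A second energy for the same barrier is a barrier of 49.4 kcal/mol in electronic energy above the minimum at the reactant end of the path at ωB97M-V/def2-TZVP//B3LYP-D3(BJ)/def2-SVP in the gas phase.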